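On the board we draw the two starting structures: `C[O:13][CH:11](C)[O:7][N:9]=O` for the first reaction and `N#C[C@H:1]([C:2]#[CH:3])[CH2:8][OH:12]` for the second reaction.

We take the first reaction's molecule apart by its groups. Its hub is C11, a carbon with four substituents: a hydrogen, a methyl group, the oxygen O13 of a methoxy group, and the oxygen O7. O7 is bonded onward to the nitrogen N9, and N9 carries a terminal, doubly bonded oxygen. O7, N9 and that terminal oxygen are a nitrite ester group. C11 is bonded to two oxygens, one of an ether and one of a nitrite. The full change, as drawn, is `C[O:13][CH:11](C)[O:7][N:9]=O>>C[CH:11]=[O:7].C[O:13][N:9]=O`. On the right we see acetaldehyde and methyl nitrite. We go through the bonds one by one. O13-N9 forms, and the methoxy oxygen takes over the nitroso end of the nitrite. O7-N9 breaks, and C11-O13 breaks. C11-O7 rises to a double bond, the carbonyl group of the aldehyde. In count, one bond forms and two break. The reacting atoms O13, N9, O7 and C11 form a ring of four atoms at the transition state. The hydrogens are spectators in the drawing: three on the methoxy carbon, one on C11 and three on the methyl group, seven bonds to hydrogen on the left of the arrow and the same seven on the right.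

The second reaction's molecule is an alcohol. Its hub is C1, a stereocentre with a hydrogen, a cyano group, an ethynyl group made of C2 and the terminal carbon C3, and a hydroxymethyl group made of C8, O12 and the hydroxyl hydrogen H12. Three functional groups share one carbon skeleton: a nitrile, a terminal alkyne and a primary alcohol. The change as drawn is `N#C[C@H:1]([C:2]#[CH:3])[CH2:8][OH:12]>>N#C[CH:1]=[C:2]=[CH2:3].[O:12]=[CH2:8]`. On the right we see an allene that bears the cyano group, and formaldehyde. Again we go bond by bond. C3-H12 forms, which puts the hydroxyl hydrogen on the terminal alkyne carbon. O12-H12 breaks, and C8-C1 breaks, which frees the hydroxymethyl carbon from the skeleton. O12-C8 rises to a double bond, the carbonyl group of formaldehyde. C1-C2 rises to a double bond. The alkyne's triple bond is drawn as a double bond in the product, and the two double bonds meet at C2, the middle carbon of the allene. In count, one bond forms and two break here too. The reacting atoms C3, H12, O12, C8, C1 and C2 form a ring of six atoms at the transition state. The starting alcohol has five bonds to hydrogen: one at C3, one at C1, two at C8 and one at O12. The cyano group is carried along unchanged.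

Now we hold the two drawings next to each other. In each, a carbon-oxygen single bond turns into a carbonyl group and an aldehyde leaves the scene: acetaldehyde in the first reaction, formaldehyde in the second reaction. In each, a group or an atom hops from that oxygen to the other end of the ring: the nitroso group in the first reaction, a hydrogen atom in the second. The drawings part in much else. The rings at the two transition states have four and six atoms. The bond that breaks at the future carbonyl carbon goes to an oxygen in the first reaction and to a carbon in the second. The first reaction's ring holds two oxygens, a nitrogen and a carbon; the second reaction's ring holds four carbons, an oxygen and a hydrogen. The second reaction moves multiple bonds along a carbon chain, from alkyne to allene, and the first reaction has nothing of that kind. The molecules share none of their functional groups.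

Counting molecules on each side of the arrows and checking which atoms change partners, we note that one or more of the bonds that form or break in the second reaction end at a hydrogen atom, in the first reaction none does; both start from one molecule and end as more than one.

Each barrier is counted from the minimum at the reactant end of the path; all stand at ωB97M-V/def2-TZVP on geometries from B3LYP-D3(BJ)/def2-SVP in the gas phase. Zero-point and thermal terms come from a frequency calculation at B3LYP-D3(BJ)/def2-SVP, at 298.15 K. The first reaction's barrier in kcal/mol: electronic energy 38.8; with zero-point energy 36.4; enthalpy 36.5; free energy (harmonic, 1 atm) 36.5; free energy (low modes after Grimme, 1 M) 36.4. The barrier of the second reaction, kind by kind, in kcal/mol: 43.6 (electronic energy), 38.5 (with zero-point energy), 38.3 (enthalpy), 38.9 (free energy, harmonic, 1 atm), 38.9 (free energy, low modes after Grimme, 1 M). From 1 atm to 1 M neither free-energy barrier moves: in each reaction one species becomes one saddle point. The low modes' treatment after Grimme moves the first reaction's barrier by -0.1 and the second's by 0.0 kcal/mol in the last step, apart from the standard state.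

Setting the nitrite transfer beside the fragmentation to formaldehyde, the calculation finds that in electronic energy the second reaction's barrier is the higher by 4.8 kcal/mol, in free energy (low modes after Grimme, 1 M) by 2.5 kcal/mol: the gap has shrunk by 2.3 kcal/mol. For the two ring-shaped saddle points, zero-point energy shifts the second reaction's barrier by -5.1 and the first reaction's by -2.4 kcal/mol; 2.7 kcal/mol lies between the two steps, and the lower one is the second reaction's. Counting the bonds to hydrogen off the drawings gives seven and five, and above 2,500 cm-1 the first reaction has seven modes in the reactant and seven at the saddle point, the second five and four; in both the first count equals the number of bonds to hydrogen atoms. Keeping an eye on O12-H12, the bond that breaks in the alcohol, we find that the modes above 2,500 cm-1 move the first reaction's barrier by -0.4 and the second's by -5.5 kcal/mol: the second reaction's part is the lower by 5.1 kcal/mol; all other modes together move the first's by -2.0 and the second's by +0.4 kcal/mol. The zero-point step is the lower where a hydrogen is among the atoms whose bonds form or break, as in 78 of 100 pairs of this kind. The modes above 2,500 cm-1 are the stretches of the bonds to hydrogen; in the second reaction the one such bond that breaks has no stretch of that kind at the saddle point: it has become the motion over the barrier, which carries no zero-point energy: so the second reaction's barrier with zero-point energy falls. Next we place the nitrite transfer among its relatives: the first reaction's zero-point step, -2.4 kcal/mol, lies between the first and the last tenth of the 2,894 reactions from one molecule with no hydrogen among the atoms whose bonds form or break, whose changing bonds close a ring of four: median -1.9, first and last tenth -3.3 and -0.8 kcal/mol. Likewise for the hydroxyl hydrogen that travels to the alkyne carbon, among the 107 reactions from one molecule, where a hydrogen goes from oxygen to carbon, the zero-point step has a median of -4.3 and its first and last tenth at -5.5 and -3.0 kcal/mol: the second reaction's, -5.1 kcal/mol, lies between these two tenths.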